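Groups first. In the ylide `C/[N+:4]([CH2-:2])=[CH:6]/c1ccc([N+](=O)[O-])cc1`, C2 is a methylene end with a formal negative charge. Its neighbour N4 has the formal positive charge and a methyl group. C6, joined to N4 by a double bond, has one hydrogen and a phenyl ring with a nitro group para to C6. In the alkyne `C[C:9]#[CH:5]`, C9 has a methyl group and C5 a hydrogen.

The whole step as drawn: `C/[N+:4]([CH2-:2])=[CH:6]/c1ccc([N+](=O)[O-])cc1.C[C:9]#[CH:5]>>C[N:4]1[CH2:2][C:9](C)=[CH:5][C@H:6]1c1ccc([N+](=O)[O-])cc1`.

The step drawn here, read from left to right, is a 1,3-dipolar cycloaddition of an azomethine ylide to an alkyne.

Two bonds form, C6-C5 and C2-C9. The pairing is worth writing down: the aryl-bearing carbon of the ylide meets the hydrogen-bearing alkyne carbon, and the methylene end meets the methyl-bearing alkyne carbon. C5-C9 is a triple bond in the alkyne and a double bond in the product. The carbon-nitrogen double bond at C6 is a single bond in the product, and both formal charges are gone, leaving a neutral molecule. New in the product is a five-membered ring with three atoms from the ylide (C2, N4, C6) and two from the alkyne (C5, C9). C6 is now a stereocentre with four different substituents, hydrogen, the aryl ring, N4 and C5, and the drawing gives it one definite configuration. N4 is now a neutral ring amine.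

The geometries come from B3LYP-D3(BJ)/def2-SVP; the barriers, electronic energies in the gas phase, count from the separated molecules. +1.5 kcal/mol: by so much this step's barrier moves from B3LYP-D3(BJ)/def2-SVP, 2.9 kcal/mol, to ωB97M-V/def2-TZVP, 4.4 kcal/mol. The moves of 209 steps computed alike in its class have the median +2.8 kcal/mol; eight of ten moves range from +1.9 kcal/mol to +3.7 kcal/mol: this step lies under the lower end of that span. For a next step computed alike, put the ωB97M-V/def2-TZVP barrier at the B3LYP-D3(BJ)/def2-SVP barrier plus the class's median, allowance 0.9 kcal/mol: no fewer than eight of ten counted steps lay within the allowance. With nothing added this step's barriers at B3LYP-D3(BJ)/def2-SVP and at ωB97M-V/def2-TZVP lie 1.5 kcal/mol apart; the sum with the median is 5.7 kcal/mol, 1.3 kcal/mol the distance left: outside the allowance. The 209 steps counted include this step.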